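Start with what you can read off the drawing, the groups on and next to the reacting atoms: `CC(=O)[C:2]#[N+:5][N-:9]C.FC(F)(F)[C:3]#[CH:1]>>CC(=O)[c:2]1[n:5][n:9](C)[cH:1][c:3]1C(F)(F)F`. The step drawn here, read from left to right, is a 1,3-dipolar cycloaddition of a nitrile imine to an alkyne. What does each molecule bring? The left-hand molecule holds a chain of three reacting atoms, C2, N5 and N9. C2 bears an acetyl group, and a triple bond joins it to N5. N5 carries the formal positive charge and bears no substituent; its other neighbour is N9. N9 carries the formal negative charge and bears a methyl group. The two ends of this chain are therefore different: a carbon end with a carbonyl group attached, and a nitrogen end with a methyl group attached. And the other molecule? It is a terminal alkyne, with C3 and C1 joined by a triple bond. C3 bears the trifluoromethyl group, and C1 bears a single hydrogen. Its two ends are different as well, which leaves a plain question: which end meets which? The drawing answers it. Two bonds form. C2-C3 joins the carbon with the acetyl group to the carbon with the trifluoromethyl group, and N9-C1 joins the nitrogen with the methyl group to the carbon with the hydrogen. C2-N5 and C3-C1, both drawn triple on the left, stand as ring bonds on the right. No bond breaks, and no atom leaves. What is new in `CC(=O)[c:2]1[n:5][n:9](C)[cH:1][c:3]1C(F)(F)F`? A ring of five atoms with the two nitrogens side by side, free of formal charges, in which the acetyl group on C2 and the trifluoromethyl group on C3 stand on neighbouring ring carbons. Counted from the complex of the two partners: electronic energies, gas phase, geometries from B3LYP-D3(BJ)/def2-SVP throughout. The two molecules first bind to a complex that lies 8.0 kcal/mol below them at B3LYP-D3(BJ)/def2-SVP; from the separated molecules the saddle point stands at 1.1 kcal/mol: the barriers here count from the complex, where the climb starts. The depth of the complex is no sharp number here: in a double-zeta basis close partners borrow each other's basis functions, and that lowers both the complex and the transition state by a few kcal/mol against the separated molecules. The barrier of this step: 9.1 kcal/mol at B3LYP-D3(BJ)/def2-SVP; 10.3 kcal/mol at B3LYP-D3(BJ)/def2-TZVP; the move, +1.2 kcal/mol. In its class, 153 steps computed alike, the same change comes to +0.8 kcal/mol in the median and to between 0.0 kcal/mol and +1.3 kcal/mol in eight of ten: this step lies inside that span. What to allow for on a next step of this class computed alike: 0.8 kcal/mol around the barrier at B3LYP-D3(BJ)/def2-SVP with the class's median added, as in eight of ten or more of these steps. On this step itself 9.1 kcal/mol with the median added gives 9.9 kcal/mol, 0.4 kcal/mol from the 10.3 kcal/mol at B3LYP-D3(BJ)/def2-TZVP: within that allowance; with nothing added the two barriers lie 1.2 kcal/mol apart; this step is itself among the 153 steps counted.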